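`CO[C@@H]1[C@@H](C#N)[C@@H:7]2[CH:3]=[CH:4][C@H:8]1[C:1](=O)[O:5]2`

Take nothing on trust and start with the drawing. C7 carries the ring oxygen O5, and C8 carries the carbonyl carbon C1. C1 and O5 are joined to each other, so these two atoms form a bridge between C7 and C8. A second bridge links the same two carbons through C3 and C4, which share a double bond. Beside C7 stands the ring carbon with the cyano group, and beside C8 stands the ring carbon with the methoxy group.

As drawn, the reaction runs `CO[C@@H]1[C@@H](C#N)[C@@H:7]2[CH:3]=[CH:4][C@H:8]1[C:1](=O)[O:5]2>>O=[C:1]=[O:5].CO[C@@H]1[C@@H](C#N)[CH:7]=[CH:3][CH:4]=[CH:8]1`. The step drawn here, read from left to right, is a retro-Diels-Alder loss of carbon dioxide from the bicyclic adduct of a 2-pyrone and an alkene.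

Two bonds break, C7-O5 and C8-C1. In the drawing, C3-C7 rises to a double bond, C8-C4 rises to a double bond, C4-C3 drops to a single bond, and O5-C1 rises to a double bond.

What could one claim from the structures alone? The forecaster reasoned that a pericyclic surface would offer no intermediate, so the path should run through one saddle in one stage. The forecaster argued that C7-O5 would be intrinsically weaker than C8-C1, and it reasoned that C8-C1 would lag behind. The forecaster reasoned that two bonds would have to stretch a good deal before carbon dioxide could take its linear shape, and it judged that the transition state would be central. The forecaster expected this loss of carbon dioxide to need heating, and it reasoned that the barrier could be estimated from that.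

Now the path itself. Unless something else is named, barriers are counted from the minimum at the reactant end of the path and given in electronic energy, in the gas phase, at B3LYP-D3(BJ)/def2-SVP. Bond orders are Wiberg bond orders in the IAO basis.

What do C8-C1 and C7-O5 look like near the start of the stretch? Once 3% of the stretch of the path in which the bonds change lies behind, the electronic energy at B3LYP-D3(BJ)/def2-SVP in the gas phase has come to 7.9 kcal/mol above the minimum at the reactant end of the path; C8-C1 measures 1.53 Å (bond order 0.92), C7-O5 measures 1.62 Å (0.82).

How many stages does the calculation find? The blind forecast that the path would run in one stage holds: the path has a single stage.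

Where does the transition state lie? 52% of the stretch of the path in which the bonds change lies before the transition state. The blind forecast that the transition state would be central holds: the two breaking bonds have made 54% of their change in bond order at the transition state, on average: by that measure (under 40% early, over 60% late) it is central; where it lies on the way, in per cent of the stretch, is another measure.

How high is that saddle? The calculation finds a barrier that comes to 40.0 kcal/mol in electronic energy above the minimum at the reactant end of the path at ωB97M-V/def2-TZVP//B3LYP-D3(BJ)/def2-SVP in the gas phase. The geometry's own level yields a barrier that comes to 32.9 kcal/mol in electronic energy above the minimum at the reactant end of the path at B3LYP-D3(BJ)/def2-SVP in the gas phase. The blind forecast of 31.0 kcal/mol for the barrier in electronic energy above the minimum at the reactant end of the path at B3LYP-D3(BJ)/def2-SVP in the gas phase turned out 1.9 kcal/mol too low, which counts as a hit.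

Which bond gives way first, C7-O5 or C8-C1? C7-O5 is half changed at 39% of the stretch of the path in which the bonds change, and C8-C1 is half changed at 59% of that stretch. C7-O5 is further along than C8-C1 at the transition state. On the sequence, the blind forecast that C7-O5 would change before C8-C1 along the path holds: along the path C8-C1 lags behind C7-O5.

And what remains of C8-C1 and C7-O5 near the close of the stretch? Once 96% of the stretch of the path in which the bonds change lies behind, the electronic energy at B3LYP-D3(BJ)/def2-SVP in the gas phase has come to 13.8 kcal/mol above the minimum at the reactant end of the path; C8-C1 measures 2.34 Å (bond order 0.09), C7-O5 measures 2.47 Å (0.02).

At 96% of that stretch the path is not yet at its end: the energy there lies 22.5 kcal/mol above the minimum at the product end of the path. The whole step carries a -8.7 kcal/mol reaction energy in electronic energy between the minima at the two ends of the path at B3LYP-D3(BJ)/def2-SVP in the gas phase.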